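`C[Se@@:5](=[O:2])[C:8](C)(Cc1ccco1)[CH3:6]`

In the reactant, the selenium atom Se5 carries a methyl group, the oxygen O2 and the carbon C8. C8 is a quaternary carbon: beside Se5 it bears a methyl group, a methylene group joined to a furan ring, and the methyl carbon C6, and C6 holds the hydrogen H6. The reaction as drawn is `C[Se@@:5](=[O:2])[C:8](C)(Cc1ccco1)[CH3:6]>>C[Se:5][OH:2].C[C:8](Cc1ccco1)=[CH2:6]`. As drawn, from left to right, this step is a selenoxide syn elimination.

Which bonds must change can be read from the labels. The bond H6-O2 forms, while H6-C6 and C8-Se5 break, Se5-O2 drops to a single bond, and C6-C8 rises to a double bond. The products are `C[Se:5][OH:2]`, in which O2 carries the former H6, and `[CH2:6]=[C:8](C)Cc1ccco1`, in which C6 and C8 are the two alkene carbons. The furan ring is drawn alike on both sides.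

How high is the saddle point between these structures? And when a single number is quoted as the barrier, which kind of energy does it belong to, and how far does the number move from one kind to the next? Energies are given in electronic energy at ωB97M-V/def2-TZVP//B3LYP-D3(BJ)/def2-SVP in the gas phase and a barrier is counted from the reactant at its lowest located minimum, unless something else is named. For the bare electronic energy, the calculation gives a barrier of 26.7 kcal/mol in electronic energy above the reactant at its lowest located minimum at ωB97M-V/def2-TZVP//B3LYP-D3(BJ)/def2-SVP in the gas phase. Each number that comes now belongs to the same saddle point and the same reactant minimum.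

The first correction concerns vibration. Zero-point energy is the vibrational energy that a molecule retains even in its lowest quantum state. With this term included, the saddle point stands at a barrier of 23.2 kcal/mol in electronic energy with zero-point energy above the reactant at its lowest located minimum at ωB97M-V/def2-TZVP//B3LYP-D3(BJ)/def2-SVP in the gas phase. On the geometry level, the barrier, counted from the reactant at its lowest located minimum, falls by 3.5 kcal/mol when electronic energy with zero-point energy takes the place of electronic energy at B3LYP-D3(BJ)/def2-SVP in the gas phase. Enthalpy comes next, with a barrier of 23.1 kcal/mol in enthalpy above the reactant at its lowest located minimum at ωB97M-V/def2-TZVP//B3LYP-D3(BJ)/def2-SVP in the gas phase. Free energy in the harmonic treatment brings a barrier of 21.8 kcal/mol in free energy (harmonic, 1 atm) above the reactant at its lowest located minimum at ωB97M-V/def2-TZVP//B3LYP-D3(BJ)/def2-SVP in the gas phase. The barrier, counted from the reactant at its lowest located minimum, falls by 4.9 kcal/mol when free energy (harmonic, 1 atm) takes the place of electronic energy at B3LYP-D3(BJ)/def2-SVP in the gas phase.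

The low modes are the next thing to vary. Treated after Grimme, they give a barrier of 22.6 kcal/mol in free energy (low modes after Grimme, 1 atm) above the reactant at its lowest located minimum at ωB97M-V/def2-TZVP//B3LYP-D3(BJ)/def2-SVP in the gas phase. The barrier, counted from the reactant at its lowest located minimum, falls by 4.1 kcal/mol when free energy (low modes after Grimme, 1 atm) takes the place of electronic energy at B3LYP-D3(BJ)/def2-SVP in the gas phase.

The standard state is the last choice. In the harmonic treatment, the new standard state leads to a barrier of 21.8 kcal/mol in free energy (harmonic, 1 M) above the reactant at its lowest located minimum at ωB97M-V/def2-TZVP//B3LYP-D3(BJ)/def2-SVP in the gas phase. With the low modes after Grimme, the calculation arrives at a barrier of 22.6 kcal/mol in free energy (low modes after Grimme, 1 M) above the reactant at its lowest located minimum at ωB97M-V/def2-TZVP//B3LYP-D3(BJ)/def2-SVP in the gas phase.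

Where does the step lead? The step has a -5.2 kcal/mol reaction energy in electronic energy between the minima at the two ends of the path at ωB97M-V/def2-TZVP//B3LYP-D3(BJ)/def2-SVP in the gas phase. It shows a -8.0 kcal/mol reaction energy in electronic energy between the minima at the two ends of the path at B3LYP-D3(BJ)/def2-SVP in the gas phase.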